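The forecaster could see the drawn structures, the list of bonds that change, and the method that was to be used; it could see no geometry of the saddle point and no energy. The reactant is `[H]/N=[N:2]\[CH:3](C)[CH:1](C)[CH3:4]`, and the two products are `C/[CH:3]=[CH:1]\C` and `[H]/N=[N:2]/[CH3:4]`. In the reactant N2 is bonded to C3, C3 to C1, and C1 carries the methyl carbon C4. In the products that methyl carbon sits on nitrogen. Read off the drawings, the C4-N2 bond forms, the C1-C4 bond breaks, the C3-N2 bond breaks, and C3-C1 rises to a double bond. The four reacting atoms make a ring of four at the transition state.

The forecaster reasoned that a methyl group handed over inside such a small ring has no lone pair and no pi system to help it. It pictured the methyl carbon as shared between its old and its new partner, with both partial bonds expected to be long and weak. The forecaster thought that the bond between C3 and N2 would be largely gone at the saddle point. It expected the new bond from C4 to N2 to be somewhat longer still. The forecaster argued that the growing pi bond could repay only part of the cost, since it pictured the two carbons as still pyramidal. It thought that the alkyl groups and the strength of the new bond to nitrogen should help somewhat. The forecaster judged the two sides to be close in energy, so it expected a transition state that is central. From all this the forecaster concluded that the barrier should be costly for a reaction of one step.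

Now to what the calculation gives, geometry before energy. At the saddle point it finds 1.97 Å for C4-N2 and 2.33 Å for C1-C4 and 1.59 Å for C3-N2 at the transition state. To put these distances on a common scale a convention is needed: charges are IAO charges and bond orders are Wiberg bond orders in the IAO basis, at B3LYP-D3(BJ)/def2-SVP on the data set's geometries. For the methyl carbon and its old partner, C1-C4 has made 63% of its change in bond order at the transition state. For the same carbon and its new partner, C4-N2 has made 49% of its change in bond order. For the other bond to nitrogen, C3-N2 has made 16% of its change in bond order. The calculation adds that C4-N2 is further along than C3-N2 at the transition state, and that at the transition state, C1-C4 is further along than C3-N2. The comparison in plain bond orders is that the bond order of C1-C4 at the transition state, 0.37, is smaller than that of C3-N2, 0.81. Between the two carbons of the alkene the calculation gives a C3-C1 bond order of 1.10 at the transition state. Across the three bonds, the three forming and breaking bonds have made 43% of their change in bond order on average, and the calculation gives a synchronicity of 0.69 at the transition state.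

The energies need their convention as well: barriers are counted from the reactant as the data set optimised it on its own; unless something else is named they are given in electronic energy, in the gas phase, at B3LYP-D3/TZVP. Bond orders and charges are ours, at B3LYP-D3(BJ)/def2-SVP on the geometries of the RGD1 data set; the energies are that set's own, at B3LYP-D3/TZVP; the set assigned the saddle point to this reaction with a trained classifier, and it reports no path followed from it at a DFT level. For the forward direction the calculation gives a barrier in electronic energy at B3LYP-D3/TZVP in the gas phase (above the reactant as the data set optimised it on its own) that comes to 85.1 kcal/mol. Between the two sides it gives a reaction energy in electronic energy at B3LYP-D3/TZVP in the gas phase (between the molecules of the two sides, each as the data set optimised it on its own) that comes to 27.5 kcal/mol. At this level the calculation puts the separate products further above the reactant than the forecaster expected in judging the two sides close in energy. For the way back it gives a reverse barrier in electronic energy at B3LYP-D3/TZVP in the gas phase (above the separate products, each as the data set optimised it on its own) that comes to 57.7 kcal/mol.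

That leaves the verdicts, item by item. On the position of the saddle point: the blind forecast that the transition state would be central holds: the transition state is central. On the new bond to nitrogen: the blind forecast of 2.20 Å for C4-N2 at the transition state was 0.23 Å too long. On the old bond to nitrogen: the forecast of 2.15 Å for C3-N2 was 0.56 Å too long. On the height of the barrier: the blind forecast of 62.0 kcal/mol for the barrier in electronic energy at B3LYP-D3/TZVP in the gas phase (above the reactant as the data set optimised it on its own) was 23.1 kcal/mol too low.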